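In `[H]/N=[CH:2]\[CH:5]=[C:7](\C)[O:1]C`, C7 bears a methyl group and the oxygen O1 of a methoxy group, its neighbour C5 bears one hydrogen, and C2 bears one hydrogen and a double bond to a nitrogen that carries a hydrogen of its own. The step as drawn is `[H]/N=[CH:2]\[CH:5]=[C:7](\C)[O:1]C>>[H]/N=[CH:2]\[O:1]C.C[C:7]#[CH:5]`. The bonds that change in this step: a carbon-oxygen bond forms, a carbon-carbon bond breaks, a carbon-oxygen bond breaks and a carbon-carbon double bond becomes a triple bond; the members of its class, steps that start from one molecule, drawn from a public data set and recomputed here, share this pattern. The class takes in which changing bonds share an atom and leaves out all else in a structure; in size the members go up to 10 non-hydrogen atoms. The reactant is an enol ether and an imine in one open chain: the double bond C7-C5 and the carbon-nitrogen double bond on C2 are joined by the single bond C5-C2. O1 and C2 stand three bonds apart along the path through C7 and C5. The methoxy group changes carbon in the same step: C2-O1 forms, C7-O1 breaks and C5-C2 breaks. At the saddle point the reacting atoms O1, C2, C5 and C7 form a ring of four atoms. C2 now bears O1 in place of C5, in the imidate `[H]/N=C\OC`, and C5 and C7 are joined by a triple bond in propyne, `[CH:5]#[C:7]C`, with C5 bearing its hydrogen and C7 its methyl group. On geometries from B3LYP-D3(BJ)/def2-SVP throughout: electronic energies in the gas phase, with barriers from the minimum at the reactant end of the path. 89.0 kcal/mol at B3LYP/def2-SVP, 89.8 kcal/mol at B3LYP-D3(BJ)/def2-SVP: this step's barrier moves by +0.8 kcal/mol between the two. Among the 87 steps of its class computed alike the median move is +0.1 kcal/mol; between -0.6 kcal/mol and +0.7 kcal/mol lie eight of ten: this step lies over the upper end of that span. The class's median move is small, +0.1 kcal/mol, so it is the allowance that counts; for a next step of this class computed alike, add the class's median to its barrier at B3LYP/def2-SVP and allow 0.7 kcal/mol either way for the barrier at B3LYP-D3(BJ)/def2-SVP: in the class itself that held for eight of ten or more of the steps. With nothing added this step's barriers at B3LYP/def2-SVP and at B3LYP-D3(BJ)/def2-SVP lie 0.8 kcal/mol apart; the sum with the median, 89.1 kcal/mol, is 0.7 kcal/mol off, within the allowance; that allowance is the span's longer side from the median: a step can lie beyond the end nearer the median and within the allowance. This step belongs to the 87 steps counted.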